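The case discussed here is a fragmentation of `[H]/N=[C:4]([N:6]=[CH2:9])/[C:8](C)=[N:7]\[H]`, written in full as `[H]/N=[C:4]([N:6]=[CH2:9])/[C:8](C)=[N:7]\[H]>>C[C:8]#[N:7].N=[C:4]=[N:6][CH3:9]`. The drawn structures already say a good deal. C4 and C8 are joined by a single bond, and each is an imine carbon. C8 carries a methyl group and is doubly bonded to N7, which bears H7. C4 carries an unlabelled imine nitrogen with its own hydrogen, and it is singly bonded to N6. N6 in turn is doubly bonded to the terminal methylene carbon C9. The products are `C[C:8]#[N:7]`, which keeps C8, N7 and the methyl group, and `[CH3:9][N:6]=[C:4]=N`, which keeps C4, N6 and C9 and takes up H7.

The bond changes can be read off in the same way. C9-H7 forms, so that the methylene end becomes a methyl group. N7-H7 breaks. C4-C8 breaks, and this is what separates the two fragments. Within the fragments, C8-N7 rises to a triple bond, C4-N6 rises to a double bond, and C9-N6 drops to a single bond. The reacting atoms H7, N7, C8, C4, N6 and C9 form a ring of six atoms at the transition state.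

Three questions remain open after this reading. Where along the path does the transition state lie? How far have the hydrogen transfer and the carbon-carbon cleavage come there? How high is the barrier?

Two conventions are needed for what comes next: bond orders are Wiberg bond orders in the IAO basis, and energies are given in electronic energy at B3LYP-D3(BJ)/def2-SVP in the gas phase, unless something else is named, and a barrier is counted from the minimum at the reactant end of the path.

On the overall form of the path, the path has a single stage. As to location, the transition state lies at 49% of the stretch of the path in which the bonds change, and judged by how far the bond changes have come, the transition state is central. The thing to look at in the molecule at this place is H7 between its two partners N7 and C9, along with the separation of C4 and C8: 49% into the stretch of the path in which the bonds change, the electronic energy at B3LYP-D3(BJ)/def2-SVP in the gas phase stands at 40.0 kcal/mol above the minimum at the reactant end of the path; C9-H7 is 1.32 Å long (bond order 0.46), N7-H7 is 1.31 Å long (0.44), C4-C8 is 2.01 Å long (0.40). For the two bonds to the migrating hydrogen, N7-H7 and C9-H7 are about equally far along at the transition state. The calculation also locates the midpoint of each of the three bonds that form or break. For the hydrogen transfer, C9-H7 is half changed at 49% of the stretch of the path in which the bonds change and N7-H7 is half changed at 48% of that stretch. For the bond between the two fragments, C4-C8 is half changed at 43% of that stretch.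

Beyond the saddle point the matter of interest is what is left of the contact of H7 with N7 and of the link between C4 and C8 once H7 sits on C9. On the product side, 74% into the stretch of the path in which the bonds change, the electronic energy at B3LYP-D3(BJ)/def2-SVP in the gas phase stands at 27.0 kcal/mol above the minimum at the reactant end of the path; C9-H7 is 1.10 Å long (bond order 0.81), N7-H7 is 1.67 Å long (0.12), C4-C8 is 2.25 Å long (0.12).

The remaining question is the height of the barrier. The path's own level of theory yields a barrier in electronic energy above the minimum at the reactant end of the path at B3LYP-D3(BJ)/def2-SVP in the gas phase that comes to 40.0 kcal/mol. A single-point evaluation on the same geometries returns a barrier in electronic energy above the minimum at the reactant end of the path at ωB97M-V/def2-TZVP//B3LYP-D3(BJ)/def2-SVP in the gas phase that comes to 47.2 kcal/mol.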